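`CC[C:4](=[O:8])/[C:2](OC(F)(F)F)=[C:6](/C)[O:5][SiH3:7]>>CC/[C:4]([O:8][SiH3:7])=[C:2](\OC(F)(F)F)[C:6](C)=[O:5]`

`CC[C:4](=[O:8])/[C:2](c1cccnc1)=[C:6](/C)[O:5][SiH3:7]>>CC/[C:4]([O:8][SiH3:7])=[C:2](\c1cccnc1)[C:6](C)=[O:5]`

As drawn, from left to right, either reaction is a 1,5-shift of a silyl group between the two oxygens of a silyl enol ether of a 1,3-dicarbonyl compound.

What stays the same in both reactions is the frame around the silyl group, which the trifluoromethoxy member and the 3-pyridyl member share atom for atom outside one substituent. In each reactant this frame is an open chain. C4 bears an ethyl group and is doubly bonded to O8, as the carbon of a ketone. C4 is joined to C2, and C2 is doubly bonded to C6. C6 bears a methyl group and O5, and O5 is bonded to Si7, the silicon of a silyl group with three hydrogens.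

In both reactions O8-Si7 forms and O5-Si7 breaks. As drawn, C4-C2 rises to a double bond, C6-O5 rises to a double bond, O8-C4 drops to a single bond and C2-C6 drops to a single bond.

The one group that differs stands on C2. In the trifluoromethoxy member it is a trifluoromethoxy group, bonded to C2 through its oxygen; in the 3-pyridyl member it is a 3-pyridyl ring, bonded to C2 through a ring carbon. C2 is an atom at which no bond forms or breaks as drawn, and its neighbours in the chain are C4 and C6, the two carbons bearing O8 and O5.

Each product carries the silyl group on the oxygen of the ethyl-bearing carbon, and its ketone carbon is the methyl-bearing C6.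

All barriers here are electronic energies in the gas phase; each structure is the one optimised at B3LYP-D3(BJ)/def2-SVP, whatever the level of its energy; either member's barrier starts from the reactant at its lowest located minimum; at 1.0 kcal/mol or less a gap counts as too close to call.

At M06-2X/def2-TZVP one finds a barrier of 6.8 kcal/mol for the trifluoromethoxy member and of 5.5 kcal/mol for the 3-pyridyl member; the gap is 1.3 kcal/mol, and the lower barrier is the 3-pyridyl member's.

The barriers at ωB97M-V/def2-TZVP are 5.9 kcal/mol for the trifluoromethoxy member and 4.9 kcal/mol for the 3-pyridyl member; at 1.0 kcal/mol apart the two are too close to call.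

Between M06-2X/def2-TZVP and ωB97M-V/def2-TZVP the two barriers move by -0.9 kcal/mol (the trifluoromethoxy member) and -0.6 kcal/mol (the 3-pyridyl member); taken as the 3-pyridyl member's barrier less the trifluoromethoxy member's, the gap is -1.3 kcal/mol at M06-2X/def2-TZVP and -1.0 kcal/mol at ωB97M-V/def2-TZVP, a move of 0.3 kcal/mol.

Taking the counted pairs of the class together, 42 pairs of 51 reactions, a single barrier moves by a median of 1.4 kcal/mol, the gap of a pair by a median of 0.2 kcal/mol, signs left aside; eight of ten gaps keep within 0.5 kcal/mol; of the 22 pairs whose gap is called at M06-2X/def2-TZVP, the order is kept at ωB97M-V/def2-TZVP by 16, turned round by none and too close to call for 6; this pair is among those counted.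

With a further pair of the class in view, the gap at M06-2X/def2-TZVP carries over to ωB97M-V/def2-TZVP as it is, within 0.5 kcal/mol in eight cases of ten; a barrier by itself moves by 1.4 kcal/mol in the median, at least twice as far as a gap (0.2 kcal/mol); how true either level is lies outside these numbers.

The gap of this pair moves by 0.3 kcal/mol, which lies within the 0.5 kcal/mol of eight in ten; the pair's order, called at M06-2X/def2-TZVP, comes too close to call at ωB97M-V/def2-TZVP.

How often such an estimate holds was counted on some computed cases of the class; for further cases it may hold less often.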